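`C/[N:1]=[N+:7](\C)[N-:5]C(=O)C(F)(F)F.C[C:3]#[CH:2]`

Let us start at the board with the two partners as drawn. One partner is `C/[N:1]=[N+:7](\C)[N-:5]C(=O)C(F)(F)F`: a chain of three nitrogens, with a methyl group on N1, a methyl group on the positive N7 and a trifluoroacetyl group on the negative N5. The other is an alkyne whose terminal carbon is C2 and whose inner carbon is C3. In the reaction N1-C2 and N5-C3 form, and the product `C[C:3]1=[CH:2][N:1](C)[N:7](C)[N:5]1C(=O)C(F)(F)F` has a ring of five atoms.

The one change sits on C3: `[CH:2]#[C:3]C` carries a methyl group there, and `[CH:2]#[C:3]C(F)F` carries a difluoromethyl group. C3 gains a bond to N5, and the varied group sits directly on that reacting atom.

From the structures one would expect the nitrogen chain to give electrons into the empty orbital of the alkyne. The forecaster reasoned that the difluoromethyl group would pull electrons away inductively and would lower that empty orbital. It reasoned that the methyl group would do the opposite. The forecaster expected the two groups to be alike in size, and it concluded that the electronic effect should decide. The forecaster expected the difluoromethyl member to have the lower barrier. The forecaster guessed a figure for the gap too, and it reasoned that the effect would be only inductive.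

Unless something else is named, an energy here is an electronic energy at ωB97M-V/def2-TZVP on geometries from B3LYP-D3(BJ)/def2-SVP in the gas phase, and a barrier is counted from the separated molecules. The blind forecast that the difluoromethyl member would have the lower barrier holds: the barrier in electronic energy above the separated molecules at ωB97M-V/def2-TZVP//B3LYP-D3(BJ)/def2-SVP in the gas phase for the methyl member, 12.7 kcal/mol, is higher than that for the difluoromethyl member, 8.6 kcal/mol. On the size of the gap, the blind forecast of 2.5 kcal/mol for the gap by which the difluoromethyl member would lie below the other, both barriers taken in electronic energy above the separated molecules at ωB97M-V/def2-TZVP//B3LYP-D3(BJ)/def2-SVP in the gas phase, came out 1.6 kcal/mol too small, which counts as a hit. For the swap on C3, the barrier in electronic energy above the separated molecules at ωB97M-V/def2-TZVP//B3LYP-D3(BJ)/def2-SVP in the gas phase of the difluoromethyl member lies 4.1 kcal/mol below that of the methyl member.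

Now we go through the two transition states, one bond at a time. By bond order is meant the Wiberg bond order in the IAO basis, by charge the IAO charge, at B3LYP-D3(BJ)/def2-SVP. The transition state is early in both members.

We start at the carbon that carries the varied group, C3, whose partner is N5. Here N5-C3 at the transition state of the difluoromethyl member, 2.22 Å, is shorter than that bond at the transition state of the methyl member, 2.28 Å. At the other end of the alkyne, C2 meets N1, and the calculation has an N1-C2 distance of 2.05 Å at the transition state of the methyl member beside an N1-C2 distance of 2.08 Å at the transition state of the difluoromethyl member. Now we set the two forming bonds against each other inside each member: N5-C3 at the transition state of the methyl member, 2.28 Å, is longer than N1-C2, 2.05 Å, and N5-C3 at the transition state of the difluoromethyl member, 2.22 Å, is longer than N1-C2, 2.08 Å.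

The alkyne carbons come next, with their charges: the charge on C3 at the transition state of the difluoromethyl member, -0.05 e, is more negative than that at the transition state of the methyl member, 0.02 e, and the charge on C2 at the transition state of the methyl member, -0.22 e, is more negative than that at the transition state of the difluoromethyl member, -0.17 e. On the nitrogen side, the charge on N1 at the transition state of the methyl member, -0.17 e, and that at the transition state of the difluoromethyl member, -0.18 e, are about the same. For the nitrogen that meets C3, the calculation has N5 with a charge of -0.27 e at the transition state of the methyl member beside N5 with a charge of -0.25 e at the transition state of the difluoromethyl member.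

Where does the step end? The reaction energy in electronic energy between the separate, relaxed molecules of the two sides at ωB97M-V/def2-TZVP//B3LYP-D3(BJ)/def2-SVP in the gas phase for the difluoromethyl member, -65.8 kcal/mol, is lower than that for the methyl member, -61.5 kcal/mol.

A second pair of barriers is at hand: the barrier in electronic energy above the separated molecules at B3LYP-D3(BJ)/def2-SVP in the gas phase for the difluoromethyl member, 2.2 kcal/mol, is lower than that for the methyl member, 6.0 kcal/mol.

Does the N5-C3 distance at the transition state go along with the barrier here?

In this pair the lower barrier in electronic energy above the separated molecules at ωB97M-V/def2-TZVP//B3LYP-D3(BJ)/def2-SVP in the gas phase goes with the shorter N5-C3 distance at the transition state.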